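`COc1cccc(/[CH:3]=[CH:2]/[O:1][CH2:5][CH:6]=[CH2:4])c1`

One bond has to form and one has to break: C3-C4 forms and O1-C5 breaks. The reaction as drawn is `COc1cccc(/[CH:3]=[CH:2]/[O:1][CH2:5][CH:6]=[CH2:4])c1>>COc1cccc([C@H:3]([CH2:4][CH:6]=[CH2:5])[CH:2]=[O:1])c1`. The step drawn here, read from left to right, is a Claisen-type [3,3]-sigmatropic rearrangement of an allyl vinyl or allyl aryl ether, sulfide or amine.

In the reactant, O1 links C2 to C5, and C3, joined to C2 by a double bond, carries the benzene ring with its methoxy group. C4 is the methylene end of the allyl chain, C6 its middle carbon, and C5 the carbon bound to O1. In the product, the same chain is bound through C4 to C3, which now carries the ring, C2, C4 and one hydrogen. Across the arrow, C2-O1 rises to a double bond and C3-C2 drops to a single bond, so C2 becomes the carbon of an aldehyde group. In the chain, C5-C6 rises to a double bond and C6-C4 drops to a single bond. The benzene ring and its methoxy group hold no bond that changes as drawn. Counted through the reacting atoms O1, C2, C3, C4, C6 and C5, the transition state has a ring of six atoms, and the calculation finds it a chair.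

Bond orders are Wiberg bond orders in the IAO basis and charges are IAO charges. What follows is electronic energy at B3LYP-D3(BJ)/def2-SVP in the gas phase, with each barrier counted from the minimum at the reactant end of the path, wherever nothing else is named. The bonds to look at on the climb are C3-C4 and O1-C5. The point at 24% of the stretch of the path in which the bonds change has an electronic energy at B3LYP-D3(BJ)/def2-SVP in the gas phase of 22.5 kcal/mol above the minimum at the reactant end of the path, with 2.50 Å for C3-C4 (bond order 0.15), 1.77 Å for O1-C5 (0.62).

Where on the way does the transition state lie? The transition state is reached at 38% of the stretch of the path in which the bonds change. How far have the bond changes come there? Judged by how far the bond changes have come at the transition state, 42% on average (under 40% early, over 60% late), the transition state is central; the per cent of the stretch says where it lies on the way, which is another measure. Which of the two bonds has come further there? At the transition state, C3-C4 is less advanced than O1-C5. How high is the saddle point? The calculation puts the climb at a 25.0 kcal/mol barrier at B3LYP-D3(BJ)/def2-SVP in the gas phase, in electronic energy, above the minimum at the reactant end of the path. Beside it stands a 30.1 kcal/mol barrier at ωB97M-V/def2-TZVP//B3LYP-D3(BJ)/def2-SVP in the gas phase, in electronic energy, above the minimum at the reactant end of the path.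

Beyond the transition state, attention stays on C3-C4 and O1-C5. The point at 51% of the stretch of the path in which the bonds change has an electronic energy at B3LYP-D3(BJ)/def2-SVP in the gas phase of 22.8 kcal/mol above the minimum at the reactant end of the path, with 2.24 Å for C3-C4 (bond order 0.44), 2.12 Å for O1-C5 (0.23). The point at 51% of that stretch is not the path's end: its energy stands 36.2 kcal/mol above the minimum at the product end of the path. The step as a whole has a reaction energy of -13.4 kcal/mol at B3LYP-D3(BJ)/def2-SVP in the gas phase, in electronic energy, between the minima at the two ends of the path.

Do C3-C4 and O1-C5 change together or one after the other? Along the path O1-C5 changes before C3-C4. O1-C5 is half changed at 34% of the stretch of the path in which the bonds change, and C3-C4 is half changed at 56% of that stretch.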